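Start with what hangs on the reacting atoms, read straight off the drawing: `C=CC[N+:6](=[CH2:9])[O-:1].CO/[CH:3]=[CH:5]/C>>C=CC[N:6]1[CH2:9][C@H:5](C)[C@@H:3](OC)[O:1]1`. As drawn, from left to right, this step is a 1,3-dipolar cycloaddition of a nitrone to an alkene.

The nitrone carries an allyl group on N6, and N6 holds the formal plus charge. C9 is a bare methylene end, double-bonded to N6. O1 is a terminal oxygen with the formal minus charge, singly bonded to N6. The allyl group's own carbon-carbon double bond lies one methylene away from N6 and is drawn the same on both sides of the arrow.

The partner is an enol ether, `C/[CH:5]=[CH:3]/OC`. C3 bears a methoxy group and one hydrogen, C5 bears a methyl group and one hydrogen, and the methoxy and methyl groups stand trans across the double bond between C3 and C5.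

Two bonds form, C9-C5 and O1-C3. The methylene carbon C9 pairs with the methyl-bearing C5, and the oxygen O1 pairs with the methoxy-bearing C3. C9-N6 drops to a single bond, and C5-C3 drops to a single bond. N6-O1 is drawn single on both sides. At the saddle point the reacting atoms form a ring of five atoms, and the shape is exo. Endo and exo go by the alkene's methyl group here, and not by its ether group.

New in `C=CC[N:6]1[CH2:9][C@H:5](C)[C@@H:3](OC)[O:1]1` is a neutral five-membered isoxazolidine ring, with the formal charges gone. C3 now bears O1 beside its methoxy group, C5 now bears C9 beside its methyl group, and both carbons are stereocentres as drawn.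

Gas phase, electronic energies, barriers from the separated molecules; the geometries come from B3LYP-D3(BJ)/def2-SVP. From B3LYP-D3(BJ)/def2-SVP to ωB97M-V/def2-TZVP this step's barrier goes from 5.9 kcal/mol to 11.7 kcal/mol: by +5.8 kcal/mol. That move has a median of +5.3 kcal/mol in its class (299 steps computed alike) and runs from +4.1 kcal/mol to +6.8 kcal/mol in eight of ten: this step lies inside that span. In eight of ten or more of these steps the class's median, added to the barrier at B3LYP-D3(BJ)/def2-SVP, gave the barrier at ωB97M-V/def2-TZVP to within 1.5 kcal/mol: on a next step of the class computed alike allow for that much. Tried on this step: 11.2 kcal/mol expected, 11.7 kcal/mol found at ωB97M-V/def2-TZVP: off by 0.5 kcal/mol, inside the allowance.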